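A: The step as drawn is `N#C[C@@H:5]1[C:7](=O)[CH:3]=[C:9]1C(F)F>>N#C/[CH:5]=[C:9](\C(F)F)[CH:3]=[C:7]=O`. Start with the groups on the reacting carbons. C5 carries the cyano group and one hydrogen. Its neighbour C9 carries the difluoromethyl group, C7 is the carbonyl carbon, and C3 carries one hydrogen.

B: And how are those four carbons linked in the reactant?

A: In a four-membered ring, running C5, C7, C3, C9 and back to C5. The ring holds a ketone at C7 and one carbon-carbon double bond, C3-C9. C5 is the one stereocentre, and it stands between the carbonyl carbon and the carbon that bears the difluoromethyl group.

B: What does the right-hand side show?

A: An open chain. C7-C5 breaks, and that is the one bond lost; no new connection between atoms forms. C7 now has double bonds to oxygen and to C3, a ketene end. C3-C9 drops to a single bond, and C9-C5 rises to a double bond.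

B: Can you draw that with arrows?

A: Two curved arrows are enough. One takes the electron pair of the breaking bond C7-C5 into C9-C5, the other takes the pair of C3-C9 into C7-C3. All four ring carbons take part, and the cyano and difluoromethyl groups stay on the atoms that held them.

B: What becomes of the stereocentre at C5?

A: It is gone. C5 is now an alkene carbon with its hydrogen and its cyano group. As drawn, the cyano group and the difluoromethyl group stand on the same side of the double bond between C5 and C9, with the ketene arm on the opposite side.

B: How high is the barrier to this opening?

A: Energies are electronic, at B3LYP-D3(BJ)/def2-SVP; the barrier is counted from the minimum at the reactant end of the path; each number in a solvent rests on single points at the gas-phase geometries and is set against the gas phase; 0.5 kcal/mol or less counts as about the same. The calculation gives this ring opening a barrier of 17.7 kcal/mol in the gas phase.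

B: For acetonitrile, the conductor-like model raises the barrier by 0.6 kcal/mol; SMD raises it by 1.2 kcal/mol.

A: For toluene, the conductor-like model raises the barrier by 0.4 kcal/mol; SMD raises it by 0.9 kcal/mol: the first counts as about the same as in the gas phase.

B: Between the two solvents in the conductor-like model the barrier differs by 0.2 kcal/mol, which counts as about the same.

A: Charges are IAO charges. The labelled atoms are the four ring carbons of the drawn reactant, C3, C5, C7 and C9: C7-C5 breaks, C7-C3 rises to a double bond, C9-C5 rises to a double bond and C3-C9 drops to a single bond.

B: The labelled atoms bear 0.23 e more charge, whatever its sign, at the transition state than at the reactant end of the path. In every 100 steps computed alike whose labelled atoms bear over 0.10 e more charge, signs aside, at the transition state, acetonitrile in the conductor-like model lowers the barrier in 64, raises it in 16 and leaves it about the same in 20: this step belongs to the 16 with the higher barrier; in SMD acetonitrile raises this step's barrier.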